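In `C[Si](C)(C)O[C:4]#[C:5][CH2:2][O:7][CH:3]=[CH2:9]` the alkyne carbon C4 carries a trimethylsilyloxy group, and its partner C5 is bonded to the methylene carbon C2. C2 is attached to the ether oxygen O7, and O7 bears a vinyl group made of C3 and the terminal methylene carbon C9. The chain from C9 through C3, O7, C2 and C5 to C4 therefore links the two unsaturated ends of the molecule. In the product `C[Si](C)(C)O[C:4]([CH2:9][CH:3]=[O:7])=[C:5]=[CH2:2]` the silyloxy group still sits on C4, but C4 now also holds a methylene carbon that leads to an aldehyde, and C4, C5 and C2 make up an allene. Reading one structure against the other gives the list of changes. C9-C4 forms. O7-C2 breaks. C3-O7 rises to a double bond, and C2-C5 rises to a double bond as well. C9-C3 drops to a single bond, and the triple bond C5-C4 is drawn as a double bond in the product. At the saddle point the reacting atoms form a ring of six atoms. The saddle point and the minima on both sides of it were optimised at B3LYP-D3(BJ)/def2-SVP in the gas phase, and every other level enters as a single point on those structures.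

How high is the barrier of this step, and how far does the number differ between the levels? A convention comes before any energy: unless something else is named, an energy here is an electronic energy at B3LYP-D3(BJ)/def2-SVP in the gas phase, and a barrier is counted from the reactant at its lowest located minimum. For the step as optimised, the calculation gives a 26.8 kcal/mol barrier in electronic energy above the reactant at its lowest located minimum at B3LYP-D3(BJ)/def2-SVP in the gas phase. The single points come next, one name after another. The first single point yields a 28.9 kcal/mol barrier in electronic energy above the reactant at its lowest located minimum at B3LYP/def2-SVP//B3LYP-D3(BJ)/def2-SVP in the gas phase. The second single point has as its result a 26.3 kcal/mol barrier in electronic energy above the reactant at its lowest located minimum at B3LYP/6-31G(d)//B3LYP-D3(BJ)/def2-SVP in the gas phase. The third single point leads to a 24.2 kcal/mol barrier in electronic energy above the reactant at its lowest located minimum at B3LYP-D3(BJ)/6-31G(d)//B3LYP-D3(BJ)/def2-SVP in the gas phase. The fourth single point comes out as a 25.4 kcal/mol barrier in electronic energy above the reactant at its lowest located minimum at B3LYP-D3(BJ)/def2-TZVP//B3LYP-D3(BJ)/def2-SVP in the gas phase. The fifth single point returns a 30.7 kcal/mol barrier in electronic energy above the reactant at its lowest located minimum at ωB97X-D/6-311+G(d,p)//B3LYP-D3(BJ)/def2-SVP in the gas phase.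

What is released on the way to the allenyl aldehyde? The optimised structures have a -24.8 kcal/mol reaction energy in electronic energy between the separate, relaxed molecules of the two sides at B3LYP-D3(BJ)/def2-SVP in the gas phase. Among the single points, one finds a -25.1 kcal/mol reaction energy in electronic energy between the separate, relaxed molecules of the two sides at B3LYP-D3(BJ)/def2-TZVP//B3LYP-D3(BJ)/def2-SVP in the gas phase, and then a -25.8 kcal/mol reaction energy in electronic energy between the separate, relaxed molecules of the two sides at ωB97X-D/6-311+G(d,p)//B3LYP-D3(BJ)/def2-SVP in the gas phase.

The shifts come next, in the same order. As for the dispersion term, at B3LYP-D3(BJ)/def2-SVP, in electronic energy, the D3(BJ) dispersion term lowers the barrier, counted from the reactant at its lowest located minimum, by 2.2 kcal/mol. In electronic energy in the gas phase, the change from B3LYP-D3(BJ)/def2-SVP to B3LYP/6-31G(d)//B3LYP-D3(BJ)/def2-SVP moves the barrier, counted from the reactant at its lowest located minimum, by 0.4 kcal/mol, which counts as about the same. In electronic energy in the gas phase, the change from B3LYP-D3(BJ)/def2-SVP to B3LYP-D3(BJ)/6-31G(d)//B3LYP-D3(BJ)/def2-SVP lowers the barrier, counted from the reactant at its lowest located minimum, by 2.6 kcal/mol. In electronic energy in the gas phase, the change from B3LYP-D3(BJ)/def2-SVP to B3LYP-D3(BJ)/def2-TZVP//B3LYP-D3(BJ)/def2-SVP lowers the barrier, counted from the reactant at its lowest located minimum, by 1.4 kcal/mol. In electronic energy in the gas phase, the change from B3LYP-D3(BJ)/def2-SVP to ωB97X-D/6-311+G(d,p)//B3LYP-D3(BJ)/def2-SVP raises the barrier, counted from the reactant at its lowest located minimum, by 3.9 kcal/mol.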